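The bonds to be made and broken are read from the reaction as drawn, `Fc1c(F)c(F)c([C:9]([CH:4]=[C:7]=[O:10])=[O:3])c(F)c1F.[CH2:8]=[O:1]>>Fc1c(F)c(F)c([C:9]2=[CH:4][C:7](=[O:10])[O:1][CH2:8][O:3]2)c(F)c1F`. As drawn, from left to right, this step is a [4+2] cycloaddition of an alpha-oxoketene with a carbonyl compound to a 1,3-dioxin-4-one. Two bonds are new on the product side: O3-C8 and C7-O1. No pair of atoms bonded on the left side stands apart on the right, and the bonds that give way are the double bonds of the reactants. O3-C9 drops to a single bond, C4-C7 drops to a single bond, and C8-O1 drops to a single bond, while C9-C4 rises to a double bond. The left side holds two molecules. One is the alpha-oxoketene, `[O:10]=[C:7]=[CH:4][C:9](=[O:3])c1c(F)c(F)c(F)c(F)c1F`. Its ketene carbon C7 is double-bonded to C4 and to O10, and C4, which carries one hydrogen, links C7 to the ketone carbon C9, whose oxygen is O3. C9 also bears a pentafluorophenyl ring, a benzene ring with a fluorine on each of its five remaining carbons. The other molecule is formaldehyde, `[CH2:8]=[O:1]`, with two hydrogens on C8 and with O1 as its oxygen. The right side is one molecule, `[O:10]=[C:7]1[CH:4]=[C:9](c2c(F)c(F)c(F)c(F)c2F)[O:3][CH2:8][O:1]1`. Its six-membered ring runs from C9 through C4, C7, O1, C8 and O3 back to C9. In this ring C8 is a methylene carbon bonded to two oxygens, O1 and O3, and C7 is a carbonyl carbon with O10 outside the ring.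

By reaction energy is meant the difference between the separate, relaxed molecules of the two sides; the comparison is of electronic energies in the gas phase; one set of geometries, optimised at B3LYP-D3(BJ)/def2-SVP, serves both levels. This step's reaction energy reads -32.5 kcal/mol at B3LYP/def2-SVP and -36.5 kcal/mol at B3LYP-D3(BJ)/def2-SVP; the shift is -4.0 kcal/mol. Within the class, over 473 counted steps, the median shift is -6.1 kcal/mol and eight of ten fall between -7.6 kcal/mol and -4.3 kcal/mol; this step, one of those counted, lies over that span. With a further step of this class in hand, take 6.1 kcal/mol off the value at B3LYP/def2-SVP, and the result estimates that step's reaction energy at B3LYP-D3(BJ)/def2-SVP, usually to within 1.8 kcal/mol (how far that span reaches from its median); that margin is on the change of level alone. Worked on this step, -32.5 kcal/mol less 6.1 kcal/mol makes -38.6 kcal/mol; the value computed at B3LYP-D3(BJ)/def2-SVP is -36.5 kcal/mol, 2.1 kcal/mol away, outside the margin.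

How often such an estimate holds was counted on some computed cases of the class; for further cases it may hold less often.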